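`O=[S@:6]1[CH2:1][C:2](c2ncco2)=[CH:4][CH2:9][O:3]1`

Ring to keep in view: S6, C1, C2, C4, C9, O3 and back to S6, six atoms as drawn. S6 also carries an oxygen outside the ring, doubly bonded and unlabelled, and it is a stereocentre in the drawing. C1 and C9 are the two methylene carbons, C1 on sulfur and C9 on O3. C2 and C4 share the one carbon-carbon double bond of the ring. C4 carries one hydrogen, and C2 bears the oxazole ring, joined through the carbon between its nitrogen and its oxygen.

The reaction as drawn: `O=[S@:6]1[CH2:1][C:2](c2ncco2)=[CH:4][CH2:9][O:3]1>>O=[S:6]=[O:3].c1coc([C:2](=[CH2:1])[CH:4]=[CH2:9])n1`. The step drawn here, read from left to right, is a retro-hetero-Diels-Alder loss of sulfur dioxide from a sultine to a diene.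

Going through the drawing atom by atom, two bonds break, C1-S6 and C9-O3, and the six-membered ring is gone. S6 and O3 leave with the outer oxygen as sulfur dioxide, and O3-S6 rises to a double bond. The four carbons C1, C2, C4 and C9 stay connected as a chain. In that chain C1-C2 rises to a double bond, C4-C9 rises to a double bond and C2-C4 drops to a single bond, so the double bonds end up at the two ends of the chain, with the oxazole ring still on C2.

Open from the drawing alone: how high the climb goes, where the transition state lies, and how the two ends of the path compare in energy.

Conventions for these notes: unless something else is named, an energy here is an electronic energy at B3LYP-D3(BJ)/def2-SVP in the gas phase, and a barrier is counted from the minimum at the reactant end of the path. Also, the bond orders are of Wiberg's kind, in the IAO basis.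

The bonds to watch are C1-S6 and C9-O3: at 1% of the stretch of the path in which the bonds change the electronic energy at B3LYP-D3(BJ)/def2-SVP in the gas phase is 4.9 kcal/mol above the minimum at the reactant end of the path, with C1-S6 at 1.88 Å (bond order 0.80), C9-O3 at 1.45 Å (0.91).

How high is the barrier? The calculation has a barrier in electronic energy above the minimum at the reactant end of the path at B3LYP-D3(BJ)/def2-SVP in the gas phase that comes to 20.9 kcal/mol. Beside it stands a barrier in electronic energy above the minimum at the reactant end of the path at ωB97M-V/def2-TZVP//B3LYP-D3(BJ)/def2-SVP in the gas phase that comes to 24.9 kcal/mol.

Where does the transition state lie? The transition state lies at 51% of the stretch of the path in which the bonds change.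

How far have the breaking bonds gone by that point? The two breaking bonds have made 56% of their change in bond order at the transition state, on average: by that measure (under 40% early, over 60% late) it is central; where it lies on the way, in per cent of the stretch, is another measure. The path has a single stage.

Back to C1-S6 and C9-O3 once more: at 98% of the stretch of the path in which the bonds change the electronic energy at B3LYP-D3(BJ)/def2-SVP in the gas phase is 11.7 kcal/mol above the minimum at the reactant end of the path, with C1-S6 at 2.67 Å (bond order 0.11), C9-O3 at 2.64 Å (0.05).

At 98% of that stretch the path is not yet at its end: the energy there lies 2.0 kcal/mol above the minimum at the product end of the path. The step comes with a 9.7 kcal/mol reaction energy in electronic energy between the minima at the two ends of the path at B3LYP-D3(BJ)/def2-SVP in the gas phase.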